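First thought on seeing `COC(=O)[N:7]=[N+:6]=[N-:2].C[C:8](C=O)=[CH2:4]>>COC(=O)[N:7]1[N:6]=[N:2][CH2:4][C@:8]1(C)C=O`: the forecaster reasoned that the azide with its ester group would be electron-poor and that the alkene with its aldehyde group would be electron-poor as well. The forecaster argued that two such partners would match poorly in their frontier orbitals. A barrier above that of an azide meeting a plain alkene should follow from this.

As drawn, from left to right, this step is a 1,3-dipolar cycloaddition of an azide to an alkene. Partner A is `COC(=O)[N:7]=[N+:6]=[N-:2]`, which bears N2, N6 and N7, and partner B is `[CH2:4]=[C:8](C)C=O`, which bears C4 and C8.

Reading the drawing before going on. N7 carries the ester group, N2 is the free end of the azide chain, and N6 sits between them. C4 is the methylene end of the alkene, and C8 carries the methyl and the aldehyde group. Two bonds form, N7-C8 and N2-C4, and the product holds a ring of five atoms: N7, N6, N2, C4 and C8. N7-N6 drops to a single bond, and so does C8-C4.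

The forecaster expected N2-C4 to be the shorter forming bond, since it would join the two unsubstituted terminal atoms. The forecaster expected N7-C8 to be the longer one, since C8 would carry two groups and N7 the ester group. The forecaster concluded that the transition state would be central, with one bond well formed and the other still open.

Now the calculation, and the geometry comes first. The path examined here is the s-cis one: the non-reacting carbonyl group on C8 has its oxygen on the same side of its bond to C8 as the double bond C8-C4. The optimised structure has an N2-C4 distance of 2.05 Å at the transition state. The forecast of 2.10 Å for N2-C4 was 0.05 Å too long, which counts as a hit. Across the ring the calculation has an N7-C8 distance of 2.21 Å. The forecast of 2.40 Å for N7-C8 was 0.19 Å too long. For scale, the path ends with an N2-C4 distance of 1.47 Å at the product end of the path and an N7-C8 distance of 1.48 Å.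

Next, what it costs to reach that geometry. Here the level is ωB97M-V/def2-TZVP//B3LYP-D3(BJ)/def2-SVP in the gas phase, energies are told in electronic energy and a barrier is measured from the complex of the two partners, save where something else is named. On the frontier orbitals of the two partners, the gap from the HOMO of partner B to the LUMO of partner A at B3LYP-D3(BJ)/def2-SVP, 5.6 eV, is smaller than the gap from the HOMO of partner A to the LUMO of partner B at B3LYP-D3(BJ)/def2-SVP, 6.3 eV. Splitting the climb into the price of bending each partner and the attraction between them, the 25.4 kcal/mol of electronic energy to distort partner A, the 9.6 kcal/mol of electronic energy to distort partner B and the electronic interaction energy of -20.3 kcal/mol between them add up to the barrier of 14.7 kcal/mol in electronic energy above the separated molecules at B3LYP-D3(BJ)/def2-SVP in the gas phase. The main figure for this step is a barrier that comes to 23.8 kcal/mol in electronic energy above the complex of the two partners at ωB97M-V/def2-TZVP//B3LYP-D3(BJ)/def2-SVP in the gas phase. The blind forecast of 22.0 kcal/mol for the barrier in electronic energy above the complex of the two partners at ωB97M-V/def2-TZVP//B3LYP-D3(BJ)/def2-SVP in the gas phase was 1.8 kcal/mol too low, which counts as a hit. Past the saddle point lies a reaction energy of -24.7 kcal/mol in electronic energy between the minima at the two ends of the path at ωB97M-V/def2-TZVP//B3LYP-D3(BJ)/def2-SVP in the gas phase.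

Last question: how far have the bonds come at the saddle point? By bond order is meant the Wiberg bond order in the IAO basis, by charge the IAO charge, at B3LYP-D3(BJ)/def2-SVP. Some charge has moved between the molecules: partner B has given up 0.11 e of charge at the transition state, and partner A has taken up 0.11 e of charge at the transition state. The two new bonds show a bond order of 0.42 for N2-C4 at the transition state and a bond order of 0.25 for N7-C8. Inside the partners the calculation has a bond order of 1.35 for N7-N6, a bond order of 1.47 for C8-C4 and a bond order of 2.12 for N6-N2. In terms of progress, N2-C4 has covered 41% of the way to its product bond order, and N7-C8 has covered 27% of the way to its product bond order. The two forming bonds have made 34% of their change in bond order on average. The blind forecast that the transition state would be central does not hold: the transition state is early.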